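Let us put both structures on the board and read off what sits where. The reactant is `C[C@H](O)[C@@](C)(O)C#N`, with labels `C[C@H:3]([OH:5])[C@@:8](C)(O)[C:1]#N`. C3 is a methine carbon carrying a methyl group, a hydrogen and the hydroxyl oxygen O5. Its neighbour C8 carries a methyl group, a hydroxyl group of its own and the cyano carbon C1. The product is `C[C@@H:3]([C:1]#N)[C:8](C)(O)[OH:5]`. There the cyano group stands on C3, and C8 bears two hydroxyl groups.

Four bonds have to change. C3-C1 forms and C8-O5 forms. C8-C1 breaks and C3-O5 breaks. The reacting atoms C3, O5, C8 and C1 make a ring of four atoms at the transition state, so two groups swap places across one carbon-carbon bond.

What would one expect from the drawing alone? The forecaster reasoned that a swap of this kind lacks good orbital overlap and must pass through bridged, partly ionic arrangements, so it expected a very costly climb. The forecaster thought that the hydroxyl group already on C8 should support a cationic centre there once the cyano group leaves. It pictured O5 leaning over with its lone pairs, so that C8-O5 would begin to form while O5 is still attached to C3. C3-O5 was expected to break only as the cyano carbon completes its bond to C3. The forecaster inferred that the path should divide into a part for the cyano shift and a part for the oxygen shift. It judged reactant and product to be close in stability, so the saddle point should sit near the middle.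

Now we walk the path. We need two conventions on the board: bond orders are Wiberg bond orders in the IAO basis; and barriers are counted from the minimum at the reactant end of the path; unless something else is named they are given in electronic energy, in the gas phase, at B3LYP-D3(BJ)/def2-SVP.

We begin at the reactant end and look at the four distances of the ring: at 1% of the stretch of the path in which the bonds change the electronic energy at B3LYP-D3(BJ)/def2-SVP in the gas phase is 35.1 kcal/mol above the minimum at the reactant end of the path, with C3-C1 at 2.57 Å (bond order 0.01), C8-O5 at 2.38 Å (0.04), C8-C1 at 1.76 Å (0.80), C3-O5 at 1.41 Å (0.97).

Which bond moves when? In the calculation, along the path C3-C1 lags behind C8-C1. For the oxygen side the computed profile says that along the path C8-O5 lags behind C8-C1, and along the path C3-O5 lags behind C8-C1. On the two bonds to O5: the blind forecast that C8-O5 would change before C3-O5 along the path stays open: the calculation does not settle it.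

Where is the top? We find that the transition state comes at 61% of the stretch of the path in which the bonds change. The blind forecast that the transition state would be central holds: judged by how far the bond changes have come, the transition state is central. As for the outline of the profile, the forecast that the path would run in two stages does not hold: the path has a single stage.

How high is it? The path's own summit corresponds to a barrier of 84.2 kcal/mol in electronic energy above the minimum at the reactant end of the path at B3LYP-D3(BJ)/def2-SVP in the gas phase. A second energy on the same geometry yields a barrier of 81.4 kcal/mol in electronic energy above the minimum at the reactant end of the path at ωB97M-V/def2-TZVP//B3LYP-D3(BJ)/def2-SVP in the gas phase. Concerning that height, the blind forecast of 55.0 kcal/mol for the barrier in electronic energy above the minimum at the reactant end of the path at B3LYP-D3(BJ)/def2-SVP in the gas phase lies 29.2 kcal/mol under the calculated value.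

What remains is the product end, where we look at the same four distances once again: at 100% of the stretch of the path in which the bonds change the electronic energy at B3LYP-D3(BJ)/def2-SVP in the gas phase is 21.5 kcal/mol above the minimum at the reactant end of the path, with C3-C1 at 1.74 Å (bond order 0.92), C8-O5 at 1.47 Å (0.89), C8-C1 at 2.55 Å (0.01), C3-O5 at 2.23 Å (0.04).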